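What does the step `CC[C:6]#[N+:7][S-:2].CN(C)C(=O)[C:9]#[N:3]>>CC[c:6]1[n:7][s:2][c:9](C(=O)N(C)C)[n:3]1` build from its two reactants, and which bonds between labelled atoms are new?

The step drawn here, read from left to right, is a 1,3-dipolar cycloaddition of a nitrile sulfide to a cyano group.

On the left, an ethyl group sits on C6 of the nitrile sulfide `CC[C:6]#[N+:7][S-:2]`. C6 is joined by a triple bond to N7, which carries the positive formal charge and bears S2, the atom with the negative formal charge. The partner `CN(C)C(=O)[C:9]#[N:3]` carries a dimethylamide group on C9, attached through its carbonyl carbon, and C9 is joined by a triple bond to N3, the end atom of the cyano group. C6 and C9 carry no hydrogen. S2 and N3 are end atoms, each bonded to one other atom. On the right stands one molecule, `CC[c:6]1[n:7][s:2][c:9](C(=O)N(C)C)[n:3]1`, a five-membered ring of two carbon atoms, two nitrogen atoms and one sulfur atom, with an ethyl group on one ring carbon and a dimethylamide group on the other. The new bonds are C6-N3 and S2-C9, and they link the two reactants at both ends. No bond is gone. C6-N7 and N3-C9, triple on the left, are drawn as ring bonds on the right. Every atom of the product is drawn uncharged.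

The comparison is of electronic energies in the gas phase; reaction energies are differences between the separate, relaxed molecules of the two sides; the geometries come from B3LYP-D3(BJ)/def2-SVP and stay the same at both levels. The reaction energy of this step is -55.9 kcal/mol at B3LYP-D3(BJ)/def2-SVP, -51.8 kcal/mol at B3LYP-D3(BJ)/def2-TZVP: a shift of +4.1 kcal/mol. Within the class, over 68 counted steps, the median shift is +3.3 kcal/mol and eight of ten fall between +2.4 kcal/mol and +3.9 kcal/mol; this step, not one of those counted, lies over that span. On a further step of the class, its reaction energy at B3LYP-D3(BJ)/def2-SVP plus 3.3 kcal/mol stands for the one at B3LYP-D3(BJ)/def2-TZVP, give or take 0.9 kcal/mol, that span's farthest reach from its median; the margin is on the shift between the two levels alone, not on how accurate either level is. Worked on this step, -55.9 kcal/mol plus 3.3 kcal/mol makes -52.6 kcal/mol; the value computed at B3LYP-D3(BJ)/def2-TZVP is -51.8 kcal/mol, a gap of 0.8 kcal/mol, inside the margin; without the median shift the two values lie 4.1 kcal/mol apart; since the margin is the span's longer side, a step beyond the end nearer the median can still lie inside it.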